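`N#C[C:9](=O)[CH2:4][CH:8]=O`

A: Begin with the bonds. C9-H8 forms. C8-H8 breaks and C4-C9 breaks. C4-C8 rises to a double bond.

B: Show me where those atoms stand in the starting molecule.

A: The reactant is `N#C[C:9](=O)[CH2:4][CH:8]=O`. C4 is the methylene carbon between two carbonyl carbons. C9 carries the cyano group, and C8 is the aldehyde carbon that holds H8.

B: Then H8 leaves C8 and ends on C9, while C4 lets go of C9. What comes out?

A: Two molecules: `O=[C:8]=[CH2:4]`, which keeps C4 and C8, and `N#C[CH:9]=O`, which keeps C9, the cyano group and now H8.

B: Which atoms take part at the saddle point?

A: C9, C4, C8 and H8. At the saddle point the reacting atoms form a ring of four atoms.

B: Where was that geometry found?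

A: The saddle point and the minima on both sides were optimised at B3LYP-D3(BJ)/def2-SVP in the gas phase. Each other level is a single point on those structures.

B: Then these things are open. How high is the barrier at the geometry's own level? What do the other two levels give for it? What does the dispersion term do to it? And what is the reaction energy at each of the three levels?

A: One convention comes before any energy: unless something else is named, an energy here is an electronic energy at B3LYP-D3(BJ)/def2-SVP in the gas phase, and a barrier is counted from the minimum at the reactant end of the path.

B: Good. The barriers, then, one level after another.

A: In the calculation, with the saddle point and the minima on both sides kept as optimised at B3LYP-D3(BJ)/def2-SVP, the barrier in electronic energy above the minimum at the reactant end of the path in the gas phase comes to 68.4 kcal/mol at B3LYP-D3(BJ)/def2-SVP, 68.4 kcal/mol at B3LYP/def2-SVP and 69.4 kcal/mol at ωB97M-V/def2-TZVP.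

B: Now the other end of the path, beginning with the geometry's own level.

A: For the two products against the reactant, the computed result is a reaction energy in electronic energy between the minima at the two ends of the path at B3LYP-D3(BJ)/def2-SVP in the gas phase that comes to 21.7 kcal/mol.

B: And with the dispersion term left out?

A: That single point yields a reaction energy in electronic energy between the minima at the two ends of the path at B3LYP/def2-SVP//B3LYP-D3(BJ)/def2-SVP in the gas phase that comes to 20.8 kcal/mol.

B: And the third level?

A: There the calculation finds a reaction energy in electronic energy between the minima at the two ends of the path at ωB97M-V/def2-TZVP//B3LYP-D3(BJ)/def2-SVP in the gas phase that comes to 21.2 kcal/mol.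

B: Back to the barrier. What is the dispersion term's part in it?

A: For this saddle point, at B3LYP-D3(BJ)/def2-SVP, in electronic energy, the D3(BJ) dispersion term moves the barrier, counted from the minimum at the reactant end of the path, by 0.0 kcal/mol, which counts as about the same.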